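Start with the groups on and next to the reacting atoms in this step: `C[C:1]1=[C:5](C)[C:8](C)(C)[CH:2]1O>>C/[C:1]([C:5](C)=[C:8](C)C)=[CH:2]\O`. Steps of two public data sets, computed anew, with the same pattern of forming, breaking and order-changing bonds between the same elements make up its class.

What is the reactant? It is a cyclobutene bearing a hydroxyl group: a ring of four carbons with one double bond, drawn between C1 and C5. Each of these two carbons carries one methyl group. What about the other two ring atoms? C8 carries two methyl groups and no hydrogen. C2 carries one hydrogen and the hydroxyl group, and it is the one ring carbon with an oxygen on it. C8 and C2 are bonded to each other, and each of them is also bonded to one end of the double bond: C8 to C5, C2 to C1.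

Which bond goes? C8-C2 breaks, and that opens the ring. No bond forms between atoms that were apart in the reactant, so the four carbons stay linked as one chain, in the sequence C2, C1, C5, C8. What happens to the remaining bonds of the chain? C5-C1 drops to a single bond. C8-C5 rises to a double bond. C2-C1 rises to a double bond. At the saddle point, the reacting atoms form a ring of four atoms.

And what is new in the product? It is an open-chain diene, and it is also an enol: C2 now bears its hydrogen and its hydroxyl group on a double bond, while C8 bears its two methyl groups on the other double bond.

Barriers from the minimum at the reactant end of the path, in electronic energy, in the gas phase, on geometries optimised at B3LYP-D3(BJ)/def2-SVP. At B3LYP/def2-SVP this step's barrier is 30.1 kcal/mol, at B3LYP-D3(BJ)/def2-SVP 29.5 kcal/mol: a move by -0.6 kcal/mol. The 40 steps of its class computed alike show -0.4 kcal/mol in the median for that change, eight of ten between -0.7 kcal/mol and -0.1 kcal/mol: this step lies inside that span. In eight of ten or more of these steps the class's median, added to the barrier at B3LYP/def2-SVP, gave the barrier at B3LYP-D3(BJ)/def2-SVP to within 0.3 kcal/mol: on a next step of the class computed alike allow for that much. For this step the sum is 29.7 kcal/mol and the barrier at B3LYP-D3(BJ)/def2-SVP 29.5 kcal/mol: 0.2 kcal/mol apart, within the allowance; without the median added the miss is 0.6 kcal/mol; this step is one of the 40 steps counted.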